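`Fc1ccc([C:4]#[N+:8][S-:9])cc1.CC(C)(C)[C:2]#[CH:1]`

C4-C2 and S9-C1 are the bonds that have to be made in `Fc1ccc([C:4]#[N+:8][S-:9])cc1.CC(C)(C)[C:2]#[CH:1]>>CC(C)(C)[c:2]1[c:4](-c2ccc(F)cc2)[n:8][s:9][cH:1]1`, and no bond is drawn as breaking. C4 carries the fluorophenyl ring, C2 the tert-butyl group and C1 a hydrogen. The product ring has five members. C4-N8 and C2-C1, drawn as triple bonds in the reactants, stand in that ring in the product. As drawn, from left to right, this step is a 1,3-dipolar cycloaddition of a nitrile sulfide to an alkyne. Partner A is `Fc1ccc([C:4]#[N+:8][S-:9])cc1`, which bears C4, N8 and S9, and partner B is `[CH:1]#[C:2]C(C)(C)C`, which bears C1 and C2.

What has to be known before anything else? Do the two new bonds grow in a single event, or does one close while the other waits? The path runs in one stage, and along the path S9-C1 and C4-C2 change together.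

That still leaves the geometry. How long are the two contacts at the saddle point? The optimised structure has C4-C2 at 2.46 Å and S9-C1 at 2.58 Å at the transition state. What yardstick do the finished bonds offer? The ring ends with C4-C2 at 1.45 Å at the product end of the path and S9-C1 at 1.72 Å.

Distances are one measure, and bond orders are a second. For these, by bond order is meant the Wiberg bond order in the IAO basis, by charge the IAO charge, at B3LYP-D3(BJ)/def2-SVP. How far has each new bond come? C4-C2 has made 18% of its change in bond order at the transition state, and S9-C1 has made 23% of its change in bond order. Is one of them in front? S9-C1 and C4-C2 are about equally far along at the transition state, with a synchronicity of 0.89 at the transition state. Where between the two ends of the path does this structure lie? The saddle point is early.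

Which partner gives electrons? Partner A has given up 0.06 e of charge at the transition state, and partner B has taken up 0.06 e of charge at the transition state. The reacting sulfur is one place to look: the calculation has -0.10 e on S9 at the reactant end of the path against 0.07 e on S9 at the transition state. Charge is one witness; what do the frontier orbitals say? The gap from the HOMO of partner B to the LUMO of partner A at B3LYP-D3(BJ)/def2-SVP, 5.3 eV, is smaller than the gap from the HOMO of partner A to the LUMO of partner B at B3LYP-D3(BJ)/def2-SVP, 7.1 eV.

Now the energies. For these, the level is ωB97M-V/def2-TZVP//B3LYP-D3(BJ)/def2-SVP in the gas phase and the energies are given in electronic energy, unless something else is named; a barrier is counted from the separated molecules. Both partners have to be bent into the shape of the saddle point before they bind; what does that cost each of them, and what comes back from their interaction? The 15.0 kcal/mol of electronic energy to distort partner A, the 13.6 kcal/mol of electronic energy to distort partner B and the electronic interaction energy of -16.3 kcal/mol between them add up to the barrier of 12.3 kcal/mol in electronic energy above the separated molecules at B3LYP-D3(BJ)/def2-SVP in the gas phase.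

How high is the climb on the reference footing named above? The calculation gives a barrier of 16.0 kcal/mol in electronic energy above the separated molecules at ωB97M-V/def2-TZVP//B3LYP-D3(BJ)/def2-SVP in the gas phase. And where does the step end? Its end point is a reaction energy in electronic energy between the separate, relaxed molecules of the two sides at ωB97M-V/def2-TZVP//B3LYP-D3(BJ)/def2-SVP in the gas phase that comes to -81.3 kcal/mol.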